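On seeing `O=[C:5]=[CH2:9].C[Si](C)(C)[C:2]#[CH:3]>>C[Si](C)(C)[C:2]1=[CH:3][CH2:9][C:5]1=O`, the forecaster thought that the electrophilic carbon C5 should engage the alkyne ahead of C9. The step drawn here, read from left to right, is a [2+2] cycloaddition of a ketene with an alkyne to a cyclobutenone. Partner A is `[CH2:9]=[C:5]=O`, which bears C5 and C9, and partner B is `[CH:3]#[C:2][Si](C)(C)C`, which bears C2 and C3. The drawn product holds a four-membered ring. Two bonds form, C9-C3 and C5-C2. C2-C3 drops from a triple to a double bond, C9-C5 drops to a single bond, and the oxygen stays on C5 as a carbonyl group. C2 carries the trimethylsilyl group and C3 carries a hydrogen.

The forecaster reasoned that the trimethylsilyl group would make C2 the more nucleophilic end of the alkyne. It reasoned that silicon would also stabilize the positive charge developing on C3 once C2 had bonded to C5. C5-C2 should then be the leading bond and short at the saddle point, while C9-C3 should still be long. Alkynes were expected to be poorer partners for ketenes than alkenes, because their pi system should be less polarizable. The silyl group was expected to give only a small acceleration. The forecaster inferred its barrier from these points. The forecaster pictured a leading bond well formed and a second bond barely begun, with the ring not yet closed. The forecaster concluded that the saddle point should sit at roughly the midpoint of the whole change, and that it should count as central.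

The calculation locates a saddle point with a single imaginary frequency of 408i cm-1, and the path runs in one stage. The optimised structure has a C5-C2 distance of 1.70 Å at the transition state; the forecast of 1.85 Å for C5-C2 came out 0.15 Å too long, which counts as a hit. The other new bond shows a C9-C3 distance of 2.41 Å; the forecast of 2.60 Å for C9-C3 came out 0.19 Å too long. The finished ring has a C5-C2 distance of 1.51 Å at the product end of the path and a C9-C3 distance of 1.53 Å.

What does the climb cost? Barriers are counted from the complex of the two partners; unless something else is named they are given in electronic energy, in the gas phase, at ωB97M-V/def2-TZVP//B3LYP-D3(BJ)/def2-SVP. One figure is a barrier in electronic energy above the separated molecules at B3LYP-D3(BJ)/def2-SVP in the gas phase that comes to 23.5 kcal/mol. The main figure is a barrier in electronic energy above the complex of the two partners at ωB97M-V/def2-TZVP//B3LYP-D3(BJ)/def2-SVP in the gas phase that comes to 33.4 kcal/mol. The blind forecast of 28.0 kcal/mol for the barrier in electronic energy above the complex of the two partners at ωB97M-V/def2-TZVP//B3LYP-D3(BJ)/def2-SVP in the gas phase came out 5.4 kcal/mol too low. The path closes with a -27.9 kcal/mol reaction energy in electronic energy between the minima at the two ends of the path at ωB97M-V/def2-TZVP//B3LYP-D3(BJ)/def2-SVP in the gas phase.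

As for the price of bending the partners, the electronic distortion energy of partner B at B3LYP-D3(BJ)/def2-SVP in the gas phase, 7.8 kcal/mol, is smaller than that of partner A, 32.0 kcal/mol. Set against it is an electronic interaction energy of -16.4 kcal/mol between the two distorted partners at the transition state at B3LYP-D3(BJ)/def2-SVP in the gas phase. Among the frontier orbitals, the gap from the HOMO of partner B to the LUMO of partner A at B3LYP-D3(BJ)/def2-SVP, 6.3 eV, is smaller than the gap from the HOMO of partner A to the LUMO of partner B at B3LYP-D3(BJ)/def2-SVP, 7.2 eV.

What remains is the look of the saddle point. Bond orders are Wiberg bond orders in the IAO basis and charges are IAO charges, at B3LYP-D3(BJ)/def2-SVP. On charge, partner B has given up 0.23 e of charge at the transition state, and partner A has taken up 0.23 e of charge at the transition state. The new bonds carry a bond order of 0.63 for C5-C2 at the transition state and a bond order of 0.33 for C9-C3. The old bonds of the two partners stand at a bond order of 1.41 for C9-C5 and a bond order of 2.22 for C2-C3. C5-C2 has made 63% of its change in bond order, and C9-C3 has made 32% of its change in bond order. The two forming bonds have made 47% of their change in bond order on average, with a synchronicity of 0.67 at the transition state. The blind forecast that the transition state would be central holds: the saddle point is central.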